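`COC(=O)C[N+:5](=[CH2:9])[O-:1].O=C1OC[CH:3]=[CH:6]1`

C9-C3 and O1-C6 are the bonds that have to be made, and C9-N5 and C3-C6 are the double bonds that have to give way to single bonds, in the reaction as drawn: `COC(=O)C[N+:5](=[CH2:9])[O-:1].O=C1OC[CH:3]=[CH:6]1>>COC(=O)C[N:5]1[CH2:9][C@H:3]2COC(=O)[C@H:6]2[O:1]1`. The step drawn here, read from left to right, is a 1,3-dipolar cycloaddition of a nitrone to an alkene.

What is the nitrone? It is `COC(=O)C[N+:5](=[CH2:9])[O-:1]`. Its nitrogen, N5, has a formal positive charge and three neighbours: O1, which has the formal negative charge; C9, a methylene end joined to N5 by the double bond; and a methylene carbon that leads on to a methyl ester group.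

What is the alkene? It is `O=C1OC[CH:3]=[CH:6]1`, a cyclic ester with a ring of five atoms: the carbonyl carbon, the ring oxygen, a ring methylene, C3 and C6. Each of C3 and C6 holds one hydrogen.

What sits at the two alkene carbons? C6 is bonded to the carbonyl carbon of the ring. C3 is bonded to the ring methylene, whose other neighbour is the ring oxygen.

Which end meets which? C9-C3 forms, joining the methylene end of the nitrone to the alkene carbon beside the ring methylene. O1-C6 forms, joining the nitrone oxygen to the alkene carbon beside the carbonyl group. C9-N5 drops to a single bond, and C3-C6 drops to a single bond.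

What shape has the transition state? It is exo, and at the saddle point the reacting atoms form a ring of five atoms.

What is new in the product? `COC(=O)C[N:5]1[CH2:9][C@H:3]2COC(=O)[C@H:6]2[O:1]1` holds a new ring of five atoms, O1, N5, C9, C3 and C6, fused to the cyclic ester along C3-C6. N5 and O1 carry no formal charge, and C3 and C6 are stereocentres as drawn, each with one hydrogen.

Both barriers are electronic energies in the gas phase, counted from the separated molecules, on geometries from B3LYP-D3(BJ)/def2-SVP.

-9.0 kcal/mol: by so much this step's barrier moves from B3LYP/def2-SVP, 13.5 kcal/mol, to B3LYP-D3(BJ)/def2-SVP, 4.5 kcal/mol. The 299 steps of its class computed alike show -8.6 kcal/mol in the median for that change, eight of ten between -10.1 kcal/mol and -7.3 kcal/mol: this step lies inside that span. In eight of ten or more of these steps the class's median, added to the barrier at B3LYP/def2-SVP, gave the barrier at B3LYP-D3(BJ)/def2-SVP to within 1.5 kcal/mol: on a next step of the class computed alike allow for that much. On this step itself 13.5 kcal/mol with the median added gives 4.9 kcal/mol, 0.4 kcal/mol from the 4.5 kcal/mol at B3LYP-D3(BJ)/def2-SVP: within that allowance. This step's barrier is better taken from ωB97M-V/def2-TZVP, which on the same geometries gives 11.5 kcal/mol.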